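The reaction as drawn, `Fc1cccc([C:5](c2cccc(F)c2)=[O+:6][O-:4])c1.[NH3:3]>>Fc1cccc([C:5](c2cccc(F)c2)([O:6][OH:4])[NH2:3])c1`, calls for bonds to be made and broken among C5, N3, O4 and H3. As drawn, from left to right, this step is an addition of an N-H bond across a carbonyl oxide.

The carbonyl oxide on the left has C5 as its central carbon. C5 carries two aryl rings and is joined by a double bond to O6, and O6 is joined by a single bond to the terminal oxygen O4. O6 bears a formal positive charge and O4 a formal negative charge. Each of the two rings has six carbon atoms and one fluorine, placed meta to the ring carbon bonded to C5. The partner on the left is ammonia, whose nitrogen N3 carries three hydrogens, one of them named H3. On the product side stands a single molecule. C5-N3 forms, joining the ammonia nitrogen to the central carbon of the carbonyl oxide. N3-H3 breaks, and H3 passes from N3 to O4, where O4-H3 forms. C5-O6 drops to a single bond. In the product, C5 carries four single bonds: to N3, to O6 and to the two aryl rings. N3 belongs to an amino group with two hydrogens. O6 links C5 to O4, and O4 ends in H3, which makes a hydroperoxy group on C5. The product carries no formal charges.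

A reaction energy is the difference between the separate, relaxed molecules of the two sides; electronic energies in the gas phase are used throughout; one set of geometries, optimised at B3LYP-D3(BJ)/def2-SVP, serves both levels. At B3LYP/def2-SVP this step's reaction energy is -36.8 kcal/mol; at B3LYP-D3(BJ)/def2-SVP it is -41.9 kcal/mol; the shift is -5.1 kcal/mol. Over 41 counted steps of this class, the shift has its median at -6.8 kcal/mol; -8.6 kcal/mol to -5.0 kcal/mol holds eight of ten; this step is among those counted and lies inside that span. With a further step of this class in hand, its reaction energy at B3LYP/def2-SVP less 6.8 kcal/mol stands for the one at B3LYP-D3(BJ)/def2-SVP, allowing 1.8 kcal/mol, as far as that span reaches from the median; that margin is on the change of level alone. On this step: -36.8 kcal/mol less 6.8 kcal/mol gives -43.6 kcal/mol, against -41.9 kcal/mol at B3LYP-D3(BJ)/def2-SVP, a gap of 1.7 kcal/mol, inside the margin; if the 6.8 kcal/mol is left out, the gap comes to 5.1 kcal/mol.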